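Consider a forecaster who had the drawn structures of one step, the bonds that change, the level and the medium. It had no barrier, no distance, no bond order and no orbital energy from the calculation. The step before it was `CC[C:5]#[N+:4][O-:9].CSC1=CC(=O)[CH:1]=[CH:6]C1=O>>CC[C:5]1=[N:4][O:9][C@@H:6]2C(=O)C(SC)=CC(=O)[C@H:1]12`. The step drawn here, read from left to right, is a 1,3-dipolar cycloaddition of a nitrile oxide to an alkene. Partner A is `CC[C:5]#[N+:4][O-:9]`, which bears N4, C5 and O9, and partner B is `CSC1=CC(=O)[CH:1]=[CH:6]C1=O`, which bears C1 and C6.

The labels fix what can be read from the drawing. C5 carries the ethyl group and O9 is the terminal oxygen of partner A, with N4 between them. C1 and C6 are the two carbons of the double bond of partner B that carries no substituent, and the methylthio group stands on the other ring double bond. Two bonds form, C5-C1 and O9-C6. C1-C6 drops to a single bond, and C5-N4 is drawn as a triple bond on the left and a double bond on the right. The product carries a five-membered ring fused to the six-membered one.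

The forecaster reasoned that the double bond between C1 and C6 was strongly electron-poor because carbonyl groups flanked it on both sides. It reasoned that the carbon end of the dipole would do the main work on this alkene and that the oxygen end would trail, mistaking the oxygen for the less nucleophilic end when in a nitrile oxide it is the more nucleophilic one. From this the forecaster expected a forming C5-C1 distance shorter than the forming O9-C6 distance at the transition state. The forecaster argued that the intrinsic barrier should be low because the dipole was linear and the alkene activated and ring-constrained. The forecaster judged that the transition state would be central.

The calculation supplies the rest. Unless the sentence names something else, read every energy as electronic energy at ωB97M-V/def2-TZVP on geometries from B3LYP-D3(BJ)/def2-SVP in the gas phase and every barrier as measured from the complex of the two partners. Along the path the bonds change in one stage. For the whole step, the computed outcome is a reaction energy of -32.5 kcal/mol at ωB97M-V/def2-TZVP//B3LYP-D3(BJ)/def2-SVP in the gas phase, in electronic energy, between the minima at the two ends of the path. The climb to the transition state comes out as a barrier of 15.7 kcal/mol at ωB97M-V/def2-TZVP//B3LYP-D3(BJ)/def2-SVP in the gas phase, in electronic energy, above the complex of the two partners. The blind forecast of 12.0 kcal/mol for the barrier in electronic energy above the complex of the two partners at ωB97M-V/def2-TZVP//B3LYP-D3(BJ)/def2-SVP in the gas phase came out 3.7 kcal/mol too low.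

The frontier orbitals come next. The calculation places the HOMO of partner A at -6.8 eV at B3LYP-D3(BJ)/def2-SVP and the LUMO of partner A at 0.6 eV at B3LYP-D3(BJ)/def2-SVP. Opposite them stand the HOMO of partner B at -6.7 eV at B3LYP-D3(BJ)/def2-SVP and the LUMO of partner B at -3.5 eV at B3LYP-D3(BJ)/def2-SVP. The gap from the HOMO of partner A to the LUMO of partner B at B3LYP-D3(BJ)/def2-SVP, 3.3 eV, is smaller than the gap from the HOMO of partner B to the LUMO of partner A at B3LYP-D3(BJ)/def2-SVP, 7.2 eV.

Now the geometry of the saddle point. The carbon terminus of partner A reaches C1 with C5-C1 measuring 2.12 Å at the transition state. The forecast of 2.15 Å for C5-C1 came out 0.03 Å too long, which counts as a hit. The oxygen terminus reaches C6 with O9-C6 measuring 2.25 Å. On this second distance, the forecast of 2.45 Å for O9-C6 came out 0.20 Å too long. These two bonds then arrive at C5-C1 measuring 1.53 Å at the product end of the path and O9-C6 measuring 1.46 Å.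

Next come the electrons. The charges are IAO charges and the bond orders are of Wiberg's kind, in the IAO basis, at B3LYP-D3(BJ)/def2-SVP. Partner A has given up 0.09 e of charge at the transition state, and partner B has taken up 0.09 e of charge at the transition state. The saddle point shows a bond order of 0.34 for C5-C1 at the transition state and a bond order of 0.24 for O9-C6. Within the two partners the same structure carries a bond order of 2.08 for C5-N4, a bond order of 1.49 for C1-C6 and a bond order of 1.40 for N4-O9. C5-C1 stands at 35% of its change in bond order, and O9-C6 stands at 26% of its change in bond order. On average the two forming bonds stand at 31% of their change in bond order. The blind forecast that the transition state would be central does not hold: the transition state is early.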